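`CC(C)(C)[C@H:9]([CH2:1][N+](=O)[O-])[O:7][CH:2]=[O:3]>>CC(C)(C)/[CH:9]=[CH:1]/[N+](=O)[O-].[O:7]=[CH:2][OH:3]`

`O=[N+]([O-])[CH2:1][C@@H:9](C(F)(F)F)[O:7][CH:2]=[O:3]>>[OH:3][CH:2]=[O:7].O=[N+]([O-])/[CH:1]=[CH:9]/C(F)(F)F`

Read from left to right, both reactions drawn here are of one class: each is an ester pyrolysis (syn elimination of an acid from a carboxylic or carbonic ester).

The single change between the two structures is the group on C9: the tert-butyl member carries a tert-butyl group there, the trifluoromethyl member a trifluoromethyl group. The rest of each substrate reads the same on the page. Both are formate esters: C9 holds the ester oxygen O7, which is joined to the formyl carbon C2, and C2 carries the carbonyl oxygen O3. Next to C9 stands C1, a carbon with two hydrogens and a nitro group, and H1 is one of those two hydrogens.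

In both reactions the carbonyl oxygen takes H1 off C1. The H1-O3 bond forms, the H1-C1 bond breaks, and the C9-O7 bond breaks in the same step. The reacting atoms H1, C1, C9, O7, C2 and O3 form a ring of six atoms. C1-C9 rises to a double bond, O7-C2 rises to a double bond, and C2-O3 drops to a single bond.

The changed group sits directly on C9, a reacting atom, and none of the group's own bonds changes. Each reaction gives formic acid and a trans nitroalkene, with the nitro group on C1 and the changed group on C9.

Both members' barriers are counted from the reactant at its lowest located minimum; at 1.0 kcal/mol or less a gap counts as too close to call; one set of geometries, from B3LYP-D3(BJ)/def2-SVP, serves both kinds of energy, and the harmonic frequencies come from there too; the level and the medium stay the same throughout: B3LYP-D3(BJ)/def2-SVP, in the gas phase; the free energies are for 298.15 K, each molecule taken as an ideal gas at 1 atm.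

In electronic energy the barrier is 38.0 kcal/mol for the tert-butyl member and 42.5 kcal/mol for the trifluoromethyl member; the gap is 4.5 kcal/mol, and the lower barrier is the tert-butyl member's.

The tert-butyl member's barrier stands at 34.4 kcal/mol and the trifluoromethyl member's at 39.7 kcal/mol in free energy: the two lie 5.3 kcal/mol apart, and the tert-butyl member has the lower barrier.

Going from electronic energy to free energy, the barrier of the tert-butyl member moves by -3.6 kcal/mol, that of the trifluoromethyl member by -2.8 kcal/mol; the trifluoromethyl member's barrier less the tert-butyl member's makes a gap of +4.5 kcal/mol before the change and of +5.3 kcal/mol after, a move of 0.8 kcal/mol.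

Across 195 counted pairs of 216 reactions in this class, the sizes of the moves have these medians: 4.7 kcal/mol for a barrier, 0.5 kcal/mol for a gap; for eight of ten gaps the move is 1.1 kcal/mol or less; where the gap is called in electronic energy, in 136 pairs, the order holds in free energy in 125, turns in none and is too close to call in 11; this pair is one of those counted.

Should a further pair of this class come up, the estimate of the gap in free energy is the gap in electronic energy, to within 1.1 kcal/mol in eight cases of ten; a barrier by itself moves by 4.7 kcal/mol in the median, at least twice as far as a gap (0.5 kcal/mol); the 1.1 kcal/mol comes from the spread of the gaps' moves and says nothing of the error of the harmonic treatment.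

This pair's gap moves by 0.8 kcal/mol, within the allowance of 1.1 kcal/mol; the pair's order holds: the tert-butyl member has the lower barrier in electronic energy and in free energy.

How often such an estimate holds was counted on some computed cases of the class; for further cases it may hold less often.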